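How high is the barrier of this step, and how far does that number differ from one level of theory to another?

Start with the bonds: in `COC(=O)[C:8]1=[C:10](C(=O)N(C)C)[N:3](C)[C:1](=[O:2])[C:5]1=[O:4]>>COC(=O)[C:8](/[C:10](C(=O)N(C)C)=[N:3]/C)=[C:5]=[O:4].[C-:1]#[O+:2]`, two bonds break, N3-C1 and C1-C5, and no atom gains a new partner. The ring as drawn has five atoms: N3, C1, C5, C8 and C10. N3 carries a methyl group, C8 the ester group and C10 the dimethylamide group. C1 is bonded to N3 and to C5 and also carries O2, so breaking both bonds releases C1 with O2 as a separate molecule. The remaining chain has to rearrange its bonds: N3-C10 rises to a double bond, C8-C10 drops to a single bond and C5-C8 rises to a double bond, while C5 keeps O4; in the departing molecule, C1-O2 rises to a triple bond. The step drawn here, read from left to right, is a loss of carbon monoxide from a pyrrole-2,3-dione to an imidoylketene.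

The saddle point and the minima on both sides were optimised at B3LYP-D3(BJ)/def2-SVP, and every other level here is a single point on those geometries. That leaves three questions. How high is the saddle point at the geometry's own level? What do the other levels give for it? In which direction, and by how much, does each shift go?

The level is B3LYP-D3(BJ)/def2-SVP in the gas phase and the energies are given in electronic energy, unless something else is named; a barrier is counted from the reactant at its lowest located minimum.

Crossing the saddle point takes a 44.0 kcal/mol barrier in electronic energy above the reactant at its lowest located minimum at B3LYP-D3(BJ)/def2-SVP in the gas phase. Take the functional's name next: this step has a 44.9 kcal/mol barrier in electronic energy above the reactant at its lowest located minimum at B3LYP/def2-SVP//B3LYP-D3(BJ)/def2-SVP in the gas phase. Then comes the basis set, and the step has a 38.8 kcal/mol barrier in electronic energy above the reactant at its lowest located minimum at B3LYP-D3(BJ)/def2-TZVP//B3LYP-D3(BJ)/def2-SVP in the gas phase.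

Now the two sides of the arrow, with `COC(=O)C1=C(C(=O)N(C)C)N(C)C(=O)C1=O` on the left and `C/N=C(\C(=O)N(C)C)C(=C=O)C(=O)OC` and `[C-]#[O+]` on the right. For the step as drawn, the calculation finds a reaction energy in electronic energy between the separate, relaxed molecules of the two sides at B3LYP-D3(BJ)/def2-SVP in the gas phase that comes to 39.3 kcal/mol. Taking the names in the same order, the next entry is a reaction energy in electronic energy between the separate, relaxed molecules of the two sides at B3LYP/def2-SVP//B3LYP-D3(BJ)/def2-SVP in the gas phase that comes to 35.4 kcal/mol. The basis set brings a reaction energy in electronic energy between the separate, relaxed molecules of the two sides at B3LYP-D3(BJ)/def2-TZVP//B3LYP-D3(BJ)/def2-SVP in the gas phase that comes to 30.0 kcal/mol.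

What remains is the size of each shift, taken against the geometry's own level. Begin with the dispersion term: at B3LYP-D3(BJ)/def2-SVP, in electronic energy, the D3(BJ) dispersion term moves the barrier, counted from the reactant at its lowest located minimum, by 0.9 kcal/mol, which counts as about the same. Turning to the basis set, set against B3LYP-D3(BJ)/def2-SVP, B3LYP-D3(BJ)/def2-TZVP//B3LYP-D3(BJ)/def2-SVP lowers the barrier, counted from the reactant at its lowest located minimum, by 5.2 kcal/mol, both in electronic energy in the gas phase.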